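The forecaster thought of symmetry as soon as it saw the two structures. The step as drawn: `O=C(C(F)(F)F)[C:9](=[CH2:3])[CH2:5][CH2:8][C:7](C(=O)C(F)(F)F)=[CH2:1]>>O=C(C(F)(F)F)[C:9]([CH2:3][CH2:1][C:7](C(=O)C(F)(F)F)=[CH2:8])=[CH2:5]`. The step drawn here, read from left to right, is a Cope rearrangement. The molecules on the two sides of this step are the same, though atoms have changed places: the step is degenerate.

Reading the left side for myself: C9 carries one trifluoroacetyl group and a double bond to the methylene end C3. C7 carries the other trifluoroacetyl group and a double bond to the methylene end C1. C5 and C8 are the two methylene carbons in the middle of the chain, joined to each other, with C5 on C9 and C8 on C7. C3-C1 forms and C5-C8 breaks. C9-C5 and C8-C7 rise to double bonds, while C3-C9 and C7-C1 drop to single bonds. Six carbons take part: C3, C9, C5, C8, C7 and C1.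

The forecaster reasoned, mistakenly, that a step with the same molecule on both sides must have a symmetric saddle point; a degenerate rearrangement can instead have a pair of equivalent unsymmetrical ones. From the assumed symmetry the forecaster concluded that the saddle point would stand midway along the path, central by construction. The forecaster expected the forming and the breaking bond to be equal in length at that point. The substituents should then decide how tight the chair would be and how high the barrier would lie. The forecaster pictured C9 and C7 as the two carbons that would carry unpaired spin if the six-carbon array were a ring diyl and not two loosely coupled allyl fragments. The forecaster argued that a trifluoroacetyl group on each of these carbons would delocalize that radical character very effectively. Such delocalization should pull the saddle point toward the diyl extreme, a compact chair. The forecaster expected C3-C1 and C5-C8 both to be clearly shorter than in the unsubstituted parent. The same delocalization should also bring the barrier under that of the parent hydrocarbon. The forecaster judged that the conjugation lost between carbonyls and alkenes would cost less than the delocalization gives back.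

Time for the height of the climb. Unless something else is named, barriers are counted from the minimum at the reactant end of the path and given in electronic energy with zero-point energy, in the gas phase, at ωB97M-V/def2-TZVP//B3LYP-D3(BJ)/def2-SVP. For this step the calculation arrives at a 28.4 kcal/mol barrier in electronic energy with zero-point energy above the minimum at the reactant end of the path at ωB97M-V/def2-TZVP//B3LYP-D3(BJ)/def2-SVP in the gas phase. The blind forecast of 26.0 kcal/mol for the barrier in electronic energy with zero-point energy above the minimum at the reactant end of the path at ωB97M-V/def2-TZVP//B3LYP-D3(BJ)/def2-SVP in the gas phase lies 2.4 kcal/mol under the calculated value.

Now the geometry. The saddle point in the calculation is a chair: the six atoms of the ring in which the bonds form and break lie roughly as in the chair form of cyclohexane, not as in its boat form. On the new bond, the computed structures have a C3-C1 distance of 1.55 Å at the product end of the path and a C3-C1 distance of 1.67 Å at the transition state. The forecast of 1.82 Å for C3-C1 is 0.15 Å longer than the calculated value and counts as a hit. The bond that goes starts from a C5-C8 distance of 1.55 Å at the reactant end of the path and stands at a C5-C8 distance of 1.88 Å at the transition state. The forecast of 1.82 Å for C5-C8 is 0.06 Å shorter than the calculated value and counts as a hit. Side by side, C5-C8 at the transition state, 1.88 Å, is longer than C3-C1, 1.67 Å.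

The next question is how far each bond has come. By bond order is meant the Wiberg bond order in the IAO basis, by charge the IAO charge, at B3LYP-D3(BJ)/def2-SVP. For the two bonds drawn as forming and breaking, the structure shows a C3-C1 bond order of 0.81 at the transition state and a C5-C8 bond order of 0.57. The two bonds drawn double on the right come to a C9-C5 bond order of 1.33 and a C8-C7 bond order of 1.33. The two drawn double on the left come to a C3-C9 bond order of 1.15 and a C7-C1 bond order of 1.15. In terms of progress, C3-C1 has made 83% of its change in bond order, and C5-C8 has made 42% of its change in bond order. On average the two forming and breaking bonds stand at 63% of their change in bond order. The blind forecast that the transition state would be central does not hold: the saddle point is late.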